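The bonds to make and break, in `C[CH:4](C)[C:6](C)(N)[CH2:2][OH:8]>>C[CH:4](C)[CH2:2][C:6](C)(N)[OH:8]`: C4-C2 forms, C6-O8 forms, C6-C4 breaks, C2-O8 breaks. In this step a carbon-carbon bond forms, a carbon-oxygen bond forms, a carbon-carbon bond breaks and a carbon-oxygen bond breaks; the steps of its class, steps that start from one molecule, taken from two public data sets and computed anew, all share this pattern of bonds between the same elements. Membership goes by the changing bonds and by which of them share an atom, not by what else the molecule bears; the largest member has 10 non-hydrogen atoms.

Now this member, as drawn. The reactant is a single neutral open-chain amino alcohol, with no ring and no formal charge anywhere. C6 is a quaternary carbon: it bears a methyl group and an amino group, and its other two bonds go to C4 and C2. C4 is the methine carbon of an isopropyl group, so it carries two methyl groups and one hydrogen. C2 is a methylene carbon, and it holds O8, the oxygen of a primary hydroxyl group. Worth writing down: each of the four reacting atoms belongs to two changing bonds, one that forms and one that breaks. C6-C4 breaks and C4-C2 forms, handing the isopropyl group from C6 to C2. C2-O8 breaks and C6-O8 forms, handing the hydroxyl group from C2 to C6. New in the product: C6 is a hemiaminal carbon, with oxygen and nitrogen on one carbon, and C2 is a methylene link between C4 and C6. At the saddle point the reacting atoms form a ring of four atoms, running C4, C2, O8, C6.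

B3LYP-D3(BJ)/def2-SVP, gas phase, for energies, geometries and harmonic frequencies alike; in this class one molecule passes through the saddle point, and both barriers count from the minimum at the reactant end of the path. Zero-point energy is what a molecule's vibrations keep at absolute zero; a barrier takes in its change from starting point to saddle point. This step's barrier: 90.6 kcal/mol in electronic energy, 85.2 kcal/mol with zero-point energy; the correction is -5.4 kcal/mol. The class is counted over 92 steps: their median correction is -4.3 kcal/mol, and four in five of them fall between -5.2 kcal/mol and -3.1 kcal/mol; the step told here lies under that range. An estimate for a further step of the class: its electronic barrier with 4.3 kcal/mol taken off, give or take 1.2 kcal/mol; at least four counted steps in five bear that out. Applied here the rule yields 86.3 kcal/mol, the calculation 85.2 kcal/mol; that leaves 1.1 kcal/mol, which is inside the margin; the margin is the greater distance from the median to an end of the range, so a step past the end nearer the median may still fall inside it.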